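`C[SiH:5](C)[O:1]/[CH:7]=[CH:9]\[CH:4]=[N:3]\CC#N`

Student: How high is the barrier for this step, and which of its numbers do I quote?

Tutor: Look at the groups on the reacting atoms. Si5 carries two methyl groups and one hydrogen, O1 ties it to the chain at C7, and N3 at the far end of the chain carries the cyanomethyl group: `C[SiH:5](C)[O:1]/[CH:7]=[CH:9]\[CH:4]=[N:3]\CC#N>>C[SiH:5](C)[N:3](CC#N)/[CH:4]=[CH:9]\[CH:7]=[O:1]`. The new bond N3-Si5 forms and O1-Si5 breaks. C4-C9 rises to a double bond, C7-O1 rises to a double bond, N3-C4 drops to a single bond and C9-C7 drops to a single bond.

The step drawn here, read from left to right, is a 1,5-shift of a silyl group from oxygen to nitrogen.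

The forecaster reasoned that silicon would readily take up a bond to N3 while still bound to O1. It thought that the cyanomethyl group would make N3 a weaker donor toward silicon and so raise the barrier somewhat. For the energy of the whole step, the silicon-oxygen bond should be stronger than the silicon-nitrogen bond that replaces it. The forecaster reasoned that this alone would make the step uphill. The new carbon-oxygen double bond and the conjugation of nitrogen with the carbonyl end should pay part of that back. The forecaster concluded that the reactant should stay slightly favoured.

Now to your question. One convention comes ahead of any number: energies are given in electronic energy at ωB97M-V/def2-TZVP//B3LYP-D3(BJ)/def2-SVP in the gas phase, unless something else is named, and a barrier is counted from the reactant at its lowest located minimum. For this saddle point the calculation finds a barrier in electronic energy above the reactant at its lowest located minimum at ωB97M-V/def2-TZVP//B3LYP-D3(BJ)/def2-SVP in the gas phase that comes to 5.3 kcal/mol.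

The blind forecast of 24.0 kcal/mol for the barrier in electronic energy above the reactant at its lowest located minimum at ωB97M-V/def2-TZVP//B3LYP-D3(BJ)/def2-SVP in the gas phase was 18.7 kcal/mol too high.

Bare electronic energy is only the bottom of a ladder, so let us climb it one rung at a time. The next rung is a barrier in electronic energy with zero-point energy above the reactant at its lowest located minimum at ωB97M-V/def2-TZVP//B3LYP-D3(BJ)/def2-SVP in the gas phase that comes to 5.9 kcal/mol. Going from electronic energy to electronic energy with zero-point energy at B3LYP-D3(BJ)/def2-SVP in the gas phase moves the barrier, counted from the reactant at its lowest located minimum, by 0.5 kcal/mol, which counts as about the same. After that comes a barrier in enthalpy above the reactant at its lowest located minimum at ωB97M-V/def2-TZVP//B3LYP-D3(BJ)/def2-SVP in the gas phase that comes to 4.9 kcal/mol. The rung above it is a barrier in free energy (harmonic, 1 atm) above the reactant at its lowest located minimum at ωB97M-V/def2-TZVP//B3LYP-D3(BJ)/def2-SVP in the gas phase that comes to 7.8 kcal/mol. Going from electronic energy to free energy (harmonic, 1 atm) at B3LYP-D3(BJ)/def2-SVP in the gas phase raises the barrier, counted from the reactant at its lowest located minimum, by 2.5 kcal/mol.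

The softest vibrations get a separate treatment on the next rung. That treatment brings a barrier in free energy (low modes after Grimme, 1 atm) above the reactant at its lowest located minimum at ωB97M-V/def2-TZVP//B3LYP-D3(BJ)/def2-SVP in the gas phase that comes to 7.2 kcal/mol. Going from electronic energy to free energy (low modes after Grimme, 1 atm) at B3LYP-D3(BJ)/def2-SVP in the gas phase raises the barrier, counted from the reactant at its lowest located minimum, by 1.8 kcal/mol.

The standard state for a free energy of dissolved species is a fixed concentration on the molar scale, in place of a fixed gas pressure. The molar scale brings a barrier in free energy (harmonic, 1 M) above the reactant at its lowest located minimum at ωB97M-V/def2-TZVP//B3LYP-D3(BJ)/def2-SVP in the gas phase that comes to 7.8 kcal/mol. Its partner on that scale is a barrier in free energy (low modes after Grimme, 1 M) above the reactant at its lowest located minimum at ωB97M-V/def2-TZVP//B3LYP-D3(BJ)/def2-SVP in the gas phase that comes to 7.2 kcal/mol.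

Where does the step lead? The path closes with a 1.8 kcal/mol reaction energy in electronic energy between the minima at the two ends of the path at ωB97M-V/def2-TZVP//B3LYP-D3(BJ)/def2-SVP in the gas phase. Beside it stands a 0.1 kcal/mol reaction energy in electronic energy between the minima at the two ends of the path at B3LYP-D3(BJ)/def2-SVP in the gas phase. The remaining entry is a 1.8 kcal/mol reaction energy in electronic energy between the separate, relaxed molecules of the two sides at ωB97M-V/def2-TZVP//B3LYP-D3(BJ)/def2-SVP in the gas phase. On the energy of reaction, the blind forecast of 4.0 kcal/mol for the reaction energy in electronic energy between the separate, relaxed molecules of the two sides at ωB97M-V/def2-TZVP//B3LYP-D3(BJ)/def2-SVP in the gas phase was 2.2 kcal/mol too high.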